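`COC(=O)[C@@H]1C[C@H:4]2[N:2]=[N:6][C@:7]1(C)[N:1]=[N:5]2>>COC(=O)[C@@H]1C[CH:4]=[N:2][N:6]=[C:7]1C.[N:5]#[N:1]`

`C[C@@:7]12[C@H](C(=O)C(F)(F)F)C[C@@H:4]([N:2]=[N:6]1)[N:5]=[N:1]2>>C[C:7]1=[N:6][N:2]=[CH:4]C[C@H]1C(=O)C(F)(F)F.[N:5]#[N:1]`

One class holds both reactions shown: taken from left to right as drawn, either one is a retro-Diels-Alder loss of dinitrogen from the bridged adduct of an azine and an alkene or allene.

The single change from the methoxycarbonyl member to the trifluoroacetyl member is one group on one ring carbon: a methoxycarbonyl group in the one, a trifluoroacetyl group in the other. On the left-hand side of each reaction stands one bicyclic molecule with C4 and C7 as its bridgeheads. C4 carries a hydrogen and C7 a methyl group. Three bridges join them: N2 and N6, linked by a double bond; N5 and N1, also linked by a double bond; and a two-carbon bridge made of a methylene group and the carbon with the changed group. On the right-hand side stand two molecules: dinitrogen, made of N1 and N5, and a six-membered ring of C4, N2, N6, C7 and the two carbons of that bridge.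

In both reactions C7-N1 and N5-C4 break. C7-N6 and C4-N2 each rise to a double bond, N2-N6 drops to a single bond, and N1-N5 rises to a triple bond.

The changed group stands next to an atom whose bonds change: its ring carbon is bonded directly to C7 on both sides of the reaction. The methylene carbon lies between that ring carbon and C4.

The level B3LYP-D3(BJ)/def2-SVP and the gas phase are common to the four reaction energies; which member has the lower, that is the more negative, reaction energy is said only for differences above 1.0 kcal/mol; neither kind of energy has structures of its own: structures and harmonic frequencies are those of B3LYP-D3(BJ)/def2-SVP; for both members the reaction energy is taken between the separate, relaxed molecules of the two sides, right-hand side less left-hand side; in the zero-point-corrected energy each molecule's electronic energy is raised by the zero-point energy of its harmonic vibrations.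

In electronic energy the reaction energy of the methoxycarbonyl member is -33.6 kcal/mol and that of the trifluoroacetyl member -34.8 kcal/mol; the difference comes to 1.2 kcal/mol, and the lower value belongs to the trifluoroacetyl member.

In the zero-point-corrected energy, -37.7 kcal/mol is computed as the reaction energy of the methoxycarbonyl member, -38.9 kcal/mol as that of the trifluoroacetyl member; the trifluoroacetyl member's reaction energy is the lower of the two, by 1.2 kcal/mol.

Subtracting the methoxycarbonyl member's reaction energy from the trifluoroacetyl member's gives the energy of a formal exchange: the trifluoroacetyl member's reaction forwards, the methoxycarbonyl member's backwards.

The step from electronic energy to the zero-point-corrected energy changes the reaction energy of the methoxycarbonyl member by -4.1 kcal/mol and that of the trifluoroacetyl member by -4.1 kcal/mol: the difference stays at -1.2 kcal/mol, the same to the tenth.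

Within the class (416 counted pairs from 385 reactions), the median sizes are 4.1 kcal/mol for the shift of a reaction energy and 0.1 kcal/mol for the change of a difference; in eight pairs out of ten the change stays at 0.2 kcal/mol or less; 191 pairs can be ranked in electronic energy, and in the zero-point-corrected energy the ranking is unchanged in 183, reversed in none and lost, as too close, in 8; this pair was itself counted for the class.

If a further pair from the class is to be judged, the difference in electronic energy serves as the estimate in the zero-point-corrected energy, to within 0.2 kcal/mol eight times out of ten; of the 191 ranked pairs the ranking survives in 183; one reaction energy alone shifts by 4.1 kcal/mol in the median, at least double the 0.1 kcal/mol of a difference; the accuracy of the harmonic treatment is not what these counts test.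

The rule holds exactly here: the difference is the same to the tenth at both settings; and the trifluoroacetyl member keeps the lower reaction energy from electronic energy to the zero-point-corrected energy.

How often such an estimate holds was counted on some computed cases of the class; for further cases it may hold less often.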